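In `C[C:7](c1ccccc1)=[N+:2]=[N-:5].FC(F)(F)[C:3]#[CH:1]>>C[C@@:7]1(c2ccccc2)[N:2]=[N:5][CH:1]=[C:3]1C(F)(F)F` two bonds have to be made: C7-C3 and N5-C1. C7 is the diazo carbon, bearing a methyl group and a phenyl ring. C3 is the alkyne carbon bearing the trifluoromethyl group, and C1 is the alkyne carbon bearing the hydrogen. The C7-N2 bond drops to a single bond, and C3-C1, drawn triple on the left, is drawn double on the right. N2 carries a positive and N5 a negative formal charge in the diazo compound; the drawn product carries neither. That product contains a five-membered ring of C7, N2, N5, C1 and C3, and C7 ends with four single bonds, to the methyl carbon, the phenyl ring, N2 and C3.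

The step drawn here, read from left to right, is a 1,3-dipolar cycloaddition of a diazo compound to an alkyne.

At the saddle point of this step the reacting atoms form a ring of five atoms. The saddle point and the minima on both sides were optimised at B3LYP-D3(BJ)/def2-SVP, the geometry's own level. Each other level enters as a single point on those same structures. How high is the barrier at the level of the optimisation? What barrier does each other level give on these structures, and how far does each lie from the first value?

What follows is electronic energy at B3LYP-D3(BJ)/def2-SVP in the gas phase, with each barrier counted from the separated molecules, wherever nothing else is named. For the geometry's own level the calculation finds a barrier of 5.8 kcal/mol in electronic energy above the separated molecules at B3LYP-D3(BJ)/def2-SVP in the gas phase. One single point on the same structures yields a barrier of 13.3 kcal/mol in electronic energy above the separated molecules at B3LYP/6-31G(d)//B3LYP-D3(BJ)/def2-SVP in the gas phase. The second single point gives a barrier of 12.9 kcal/mol in electronic energy above the separated molecules at ωB97X-D/def2-TZVP//B3LYP-D3(BJ)/def2-SVP in the gas phase.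

What of the two ends of the path, the diazo compound and the alkyne on one side and the ring on the other? The geometry's own level assigns a reaction energy that comes to -54.6 kcal/mol in electronic energy between the separate, relaxed molecules of the two sides at B3LYP-D3(BJ)/def2-SVP in the gas phase. Next comes a reaction energy that comes to -49.8 kcal/mol in electronic energy between the separate, relaxed molecules of the two sides at B3LYP/6-31G(d)//B3LYP-D3(BJ)/def2-SVP in the gas phase. The third level returns a reaction energy that comes to -55.0 kcal/mol in electronic energy between the separate, relaxed molecules of the two sides at ωB97X-D/def2-TZVP//B3LYP-D3(BJ)/def2-SVP in the gas phase.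

Now each barrier goes beside the value from the optimisation level. Set against B3LYP-D3(BJ)/def2-SVP, B3LYP/6-31G(d)//B3LYP-D3(BJ)/def2-SVP raises the barrier, counted from the separated molecules, by 7.5 kcal/mol; both barriers are in electronic energy in the gas phase. For the remaining level, set against B3LYP-D3(BJ)/def2-SVP, ωB97X-D/def2-TZVP//B3LYP-D3(BJ)/def2-SVP raises the barrier, counted from the separated molecules, by 7.1 kcal/mol; both barriers are in electronic energy in the gas phase.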